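`C[CH:6]=[C:7]=O.N[C:8](O)=[O:1]`

Which bonds have to be made, and which double bonds reduced to single bonds, among C6, C7, C8 and O1 in `C[CH:6]=[C:7]=O.N[C:8](O)=[O:1]>>C[CH:6]1[O:1][C:8](N)(O)[C:7]1=O`? In this step, as in every member of its class, a carbon-carbon bond forms, a carbon-oxygen bond forms, a carbon-carbon double bond becomes a single bond and a carbon-oxygen double bond becomes a single bond; the members are steps that start from two molecules, all from a public data set and recomputed here. Of a structure only the changing bonds, and which of them have an atom in common, decide on membership; 10 non-hydrogen atoms is the largest member's size.

Which atoms does each molecule bring? One reactant is methylketene: C6 bears a methyl group and one hydrogen and is double-bonded to C7, and C7 carries a double bond to its own oxygen. The other reactant is carbamic acid: C8 bears an amino group and a hydroxyl group and is double-bonded to O1.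

Which new bonds join the two molecules? C7-C8 forms, a new bond from the ketene's carbonyl carbon to the carbon of the acid. C6-O1 forms, a new bond from the methyl-bearing ketene carbon to the carbonyl oxygen of the acid.

What becomes of the two double bonds? C6-C7 drops to a single bond, and C8-O1 drops to a single bond.

What is new in the product? It has a four-membered ring with O1 as its one oxygen. C7 is now a ring ketone carbon between C6 and C8, and C8 is a ring carbon that bears the amino group and the hydroxyl group.

Measured from the separated molecules, the two barriers share one level, B3LYP-D3(BJ)/def2-SVP in the gas phase, which also gave geometries and harmonic frequencies; in this class two molecules meet at the saddle point. At absolute zero the vibrations still hold energy, the zero-point energy; its change up to the saddle point corrects the electronic barrier. A correction of -0.3 kcal/mol leads from this step's barrier of 76.5 kcal/mol in electronic energy to 76.2 kcal/mol with zero-point energy. Over 181 counted steps of the class: a median correction of +1.0 kcal/mol, +0.1 kcal/mol to +2.0 kcal/mol for four in five; this step's correction lies under that range. To estimate a further step of this class, add 1.0 kcal/mol to its electronic barrier and expect to be within 1.0 kcal/mol, as for at least four in five counted steps. This step's own sum, 77.5 kcal/mol, misses the computed 76.2 kcal/mol by 1.3 kcal/mol: outside the margin.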